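What does this step cost in energy, and what does its transition state look like?

Let us start with what the forecaster had in front of it. The forecaster could see the structures, the bonds that change and what was asked, and it could see no number of the calculation. You and I can begin from the same place, so here is the step as drawn: `COC(=O)O[C@@H]1C[C@H:4]2[CH:9]=[N:5][C@@H:2]1[N:8]=[N:3]2>>COC(=O)O[C@@H]1C[CH:4]=[CH:9][N:5]=[CH:2]1.[N:3]#[N:8]`. As drawn, from left to right, this step is a retro-Diels-Alder loss of dinitrogen from the bridged adduct of an azine and an alkene or allene.

Read the reactant slowly. C4 and C2 are the two bridgeheads of a bicycle, and three two-atom bridges run between them. One bridge is the azo unit N3 and N8. A second is the carbon C9 doubly bonded to N5. The third is a methylene group and a ring carbon that carries the carbonate group, and that ring carbon is attached to C2. Each pair of bridges makes a six-membered ring. The bonds that must break are C4-N3 and N8-C2, and N3 and N8 leave as dinitrogen. Remove them and a single six-membered ring stays behind. In the drawn product, C4-C9 rises to a double bond, C2-N5 rises to a double bond, N3-N8 rises to a triple bond and N5-C9 drops to a single bond. The carbonate group has no part in any of these changes.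

Now for the reasoning that came from the structures alone. The forecaster reasoned that the caged bicycle should help from the start as its bridge departs. It reasoned that the electrons left on C4 and C2 would flow straight into a conjugated system. Dinitrogen was thought to be so stable that the step would run strongly downhill. The forecaster expected these features to ease the barrier. The forecaster concluded that the transition state should be early and should look like the reactant. The forecaster reasoned that the ring nitrogen on C2 would polarise and weaken N8-C2. It expected N8-C2 to be slightly shorter than C4-N3 at the transition state.

With that in mind, we can go to the calculation, one question at a time, and the geometry is the natural place to begin. In the reactant, the calculation has a C4-N3 distance of 1.51 Å at the reactant end of the path and an N8-C2 distance of 1.51 Å. The saddle point between the two ends has a single imaginary frequency of 503i cm-1. Its optimised structure shows a C4-N3 distance of 1.86 Å at the transition state. The forecast of 2.12 Å for C4-N3 is 0.26 Å longer than the calculated value. The other breaking bond comes in with an N8-C2 distance of 1.78 Å. The forecast of 2.05 Å for N8-C2 is 0.27 Å longer than the calculated value. C4-N3 at the transition state, 1.86 Å, is longer than N8-C2, 1.78 Å.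

Next comes the cost you asked about, and for that we need to fix what the energies mean. Here, what follows is electronic energy with zero-point energy at ωB97M-V/def2-TZVP on geometries from B3LYP-D3(BJ)/def2-SVP in the gas phase, with each barrier counted from the minimum at the reactant end of the path, wherever nothing else is named. The climb to the saddle point is a barrier that comes to 8.6 kcal/mol above the minimum at the reactant end of the path, in electronic energy with zero-point energy at ωB97M-V/def2-TZVP//B3LYP-D3(BJ)/def2-SVP in the gas phase. The blind forecast of 23.0 kcal/mol for the barrier in electronic energy with zero-point energy above the minimum at the reactant end of the path at ωB97M-V/def2-TZVP//B3LYP-D3(BJ)/def2-SVP in the gas phase lies 14.4 kcal/mol over the calculated value. The two ends of the step are separated by a reaction energy of -39.3 kcal/mol between the minima at the two ends of the path, in electronic energy with zero-point energy at ωB97M-V/def2-TZVP//B3LYP-D3(BJ)/def2-SVP in the gas phase. Between those ends, the path has a single stage.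

That leaves your second question, the look of the transition state, and lengths alone give only part of the answer. For the rest we turn to bond orders, and bond orders are Wiberg bond orders in the IAO basis and charges are IAO charges, at B3LYP-D3(BJ)/def2-SVP. The saddle point carries a bond order of 0.56 for C4-N3 at the transition state and a bond order of 0.60 for N8-C2. In the departing unit there is a bond order of 2.34 for N3-N8. The remaining ring has a bond order of 1.26 for C4-C9, a bond order of 1.27 for C2-N5 and a bond order of 1.57 for N5-C9. Now measure each breaking bond against its two ends. C4-N3 has made 40% of its change in bond order, and N8-C2 has made 36% of its change in bond order. The two breaking bonds have made 38% of their change in bond order on average. At the transition state, C4-N3 and N8-C2 are about equally far along. The motion across the saddle point adds one more detail: of the stretching of the two breaking bonds in the imaginary mode, C4-N3 makes up 56%. The blind forecast that the transition state would be early holds: this is an early transition state.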